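`C[CH2:7][OH:1].c1ccc([C:9](C2CC2)=[O:2])cc1>>C[CH:7]=[O:1].c1ccc([C@H:9](C2CC2)[OH:2])cc1`

`C[CH2:7][OH:1].c1ccc([C:9](c2ccoc2)=[O:2])cc1>>C[CH:7]=[O:1].c1ccc([C@H:9](c2ccoc2)[OH:2])cc1`

The two reactions drawn here belong to one class: read from left to right, each is an uncatalysed transfer of two hydrogens from an alcohol to a carbonyl group.

Constant across both: one partner is ethanol, with H7 on C7 and H1 on O1. The other is an aryl ketone whose carbonyl carbon C9 carries a phenyl ring and whose carbonyl oxygen is O2. The bond changes are identical in the two reactions, so I'm noting them once. Two bonds form, two break. H7-C7 breaks and H7-C9 forms, which puts H7 on the ketone carbon. O1-H1 breaks and H1-O2 forms, which puts H1 on the ketone oxygen. As drawn, C7-O1 rises to a double bond and C9-O2 drops to a single bond.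

The one change is the other group on C9. In the cyclopropyl member, on the top line, it is a three-membered all-carbon ring. In the 3-furyl member, on the bottom line, it is a five-membered ring of four carbons and one oxygen, attached through a ring carbon that has one other ring carbon between it and the ring oxygen. Either way, the group sits directly on a reacting atom: C9, where H7-C9 forms. Neither ring has a bond drawn as forming or breaking.

Products: ethanol becomes acetaldehyde in both members, with C7 and O1 as its carbonyl group. The ketone becomes a secondary alcohol, with C9 now bearing the former H7, the hydroxyl oxygen O2, the phenyl ring and the changed group.

Both members' barriers are counted from the separated molecules; one set of geometries, from the gas phase, serves both media; no lower barrier is named where the two lie within 1.0 kcal/mol; electronic energy and the level B3LYP-D3(BJ)/def2-SVP apply to every barrier here.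

In the gas phase one finds a barrier of 22.0 kcal/mol for the cyclopropyl member and of 23.3 kcal/mol for the 3-furyl member: the two lie 1.3 kcal/mol apart, and the cyclopropyl member has the lower barrier.

In a conductor-like polarizable continuum model of toluene, the cyclopropyl member has a barrier of 23.6 kcal/mol and the 3-furyl member one of 24.8 kcal/mol: the cyclopropyl member has the lower barrier, by 1.2 kcal/mol.

The change from the gas phase to the conductor-like model of toluene moves the cyclopropyl member's barrier by +1.6 kcal/mol and the 3-furyl member's by +1.5 kcal/mol: the gap (the 3-furyl member's barrier less the cyclopropyl member's) goes from +1.3 kcal/mol to +1.2 kcal/mol and so moves by 0.1 kcal/mol.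

With 271 pairs of 267 reactions of this class counted, the same change of medium moves a barrier by 1.4 kcal/mol in the median and a pair's gap by 0.2 kcal/mol, sizes without sign; eight of ten gaps move by 0.5 kcal/mol or less; of the 163 pairs whose gap is called in the gas phase, the order in the conductor-like model of toluene is the same in 144, the reverse in none and too close to call in 19; this pair is one of those counted.

Turning to a further pair of the class, take the gap in the gas phase as the estimate of the gap in the conductor-like model of toluene, usually to within 0.5 kcal/mol; the barriers themselves move at least twice as far: 1.4 kcal/mol in the median against 0.2 kcal/mol; the 0.5 kcal/mol comes from the spread of the gaps' moves and says nothing of the error of the continuum model.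

This pair's gap moves by 0.1 kcal/mol, within the allowance of 0.5 kcal/mol; and the order stands: the lower barrier is the cyclopropyl member's in the gas phase and in the conductor-like model of toluene.

How often such an estimate holds was counted on some computed cases of the class; for further cases it may hold less often.

B3LYP-D3(BJ)/def2-SVP puts the gas-phase barriers too low: on the same geometries ωB97M-V/def2-TZVP gives 30.3 kcal/mol for the cyclopropyl member and 31.3 kcal/mol for the 3-furyl member.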